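The ketene `C[C:3](F)=[C:6]=O` carries a methyl group and a fluorine on its carbon C3, and C3 is double-bonded to C6, which holds the ketene oxygen. In the partner `COC(=O)OC[CH:2]=[O:7]`, the aldehyde carbon C2 carries a hydrogen and a methylene group, O7 is the carbonyl oxygen, and the methylene leads through an oxygen atom to a methyl carbonate group.

The trans lactone path is written `C[C:3](F)=[C:6]=O.COC(=O)OC[CH:2]=[O:7]>>COC(=O)OC[C@H:2]1[C@:3](C)(F)[C:6](=O)[O:7]1`, and the cis lactone path is written `C[C:3](F)=[C:6]=O.COC(=O)OC[CH:2]=[O:7]>>COC(=O)OC[C@H:2]1[C@@:3](C)(F)[C:6](=O)[O:7]1`. On each path C3-C2 forms and C6-O7 forms, while C3-C6 drops to a single bond and C2-O7 drops to a single bond. The bonds are the same on both paths, and the two go by the names of their products, the trans lactone `COC(=O)OC[C@@H:2]1[O:7][C:6](=O)[C@@:3]1(C)F` and the cis lactone `COC(=O)OC[C@@H:2]1[O:7][C:6](=O)[C@:3]1(C)F`. Each product is a lactone with a four-membered ring. The two products differ in the configuration at C3, where the methyl group and the fluorine change places.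

From the structures the forecaster reasoned that the chain on C2 would have to pass one of the two groups on C3 as the ring closes. The forecaster assumed that a methyl group would fill more space than a fluorine atom. It mistook the cis lactone, in which the chain lies on the same face of the ring as the fluorine, for the one that would bring the chain past the methyl group, and reasoned that this passage would cost more in repulsion than one past the fluorine. The forecaster expected that the trans lactone path would have the lower barrier.

Unless something else is named, an energy here is an electronic energy at ωB97M-V/def2-TZVP on geometries from B3LYP-D3(BJ)/def2-SVP in the gas phase, and a barrier is counted from the separated molecules. The blind forecast that the trans lactone path would have the lower barrier does not hold: the barrier in electronic energy above the separated molecules at ωB97M-V/def2-TZVP//B3LYP-D3(BJ)/def2-SVP in the gas phase on the trans lactone path, 19.1 kcal/mol, and that on the cis lactone path, 18.2 kcal/mol, are about the same.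

The saddle points come next. Bond orders are Wiberg bond orders in the IAO basis, at B3LYP-D3(BJ)/def2-SVP. The saddle point of the trans lactone path has 2.36 Å for C3-C2 and 1.84 Å for C6-O7 at the transition state of the trans lactone path. The saddle point of the cis lactone path has 2.44 Å for C3-C2 and 1.79 Å for C6-O7 at the transition state of the cis lactone path. How far have these two bonds come in bond order? The mean share of their change in bond order that the two forming bonds have made at the transition state of the trans lactone path, 30%, and that at the transition state of the cis lactone path, 32%, are about the same. The transition state is early in both paths. How evenly do the two forming bonds share that change? The synchronicity at the transition state of the trans lactone path, 0.84, is larger than that at the transition state of the cis lactone path, 0.76.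

With both saddle points in view, the gap between the barriers can be stated. The barrier in electronic energy above the separated molecules at ωB97M-V/def2-TZVP//B3LYP-D3(BJ)/def2-SVP in the gas phase of the cis lactone path and that of the trans lactone path lie 0.9 kcal/mol apart, which counts as about the same. The cis lactone path and the trans lactone path lie too close to name a winner.

The individual forming bonds can be set side by side as well. For the new carbon-carbon bond, C3-C2 at the transition state of the trans lactone path, 2.36 Å, is shorter than that bond at the transition state of the cis lactone path, 2.44 Å. For the new carbon-oxygen bond, C6-O7 at the transition state of the trans lactone path, 1.84 Å, is longer than that bond at the transition state of the cis lactone path, 1.79 Å.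

The closed rings are the next point of comparison, and here the reaction energy in electronic energy between the separate, relaxed molecules of the two sides at ωB97M-V/def2-TZVP//B3LYP-D3(BJ)/def2-SVP in the gas phase on the trans lactone path, -47.0 kcal/mol, and that on the cis lactone path, -47.4 kcal/mol, are about the same. One further pair of barriers remains to be placed. The barrier in electronic energy above the separated molecules at B3LYP-D3(BJ)/def2-SVP in the gas phase on the cis lactone path, 12.7 kcal/mol, is lower than that on the trans lactone path, 14.2 kcal/mol.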